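What barrier does this exchange of hydrogens between two small molecules have, and what margin do I keep on a further step like it?

Let us look at the drawing, `N=[C:9]=[CH2:7].C[CH2:8][NH:4]O>>[H]/N=[CH:9]\[CH3:7].C/[CH:8]=[N:4]/O`: C8 carries a methyl group and H8, N4 carries a hydroxyl group and H4, C9 carries a nitrogen with its own hydrogen, and C7 is a methylene end.

Two carbon-hydrogen bonds form, a carbon-hydrogen bond breaks, a hydrogen-nitrogen bond breaks, a carbon-nitrogen single bond becomes a double bond and a carbon-carbon double bond becomes a single bond: this pattern the step shares with the other members of its class, steps that start from two molecules, all from a public data set, all recomputed at one level.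

The class takes in which changing bonds share an atom and leaves out all else in a structure; in size the members go up to 10 non-hydrogen atoms.

The molecule on the left is a ketenimine, a chain of two carbons and a nitrogen joined by two double bonds, with C9 at its centre. The other molecule is a hydroxylamine with an ethyl group on N4, and C8 is the carbon of that ethyl group bonded to N4. Two hydrogens change partner in this step: C8-H8 breaks and C9-H8 forms, while N4-H4 breaks and C7-H4 forms. At the saddle point the reacting atoms C7, C9, H8, C8, N4 and H4 form a ring of six atoms. The products are an imine, in which C7-C9 drops to a single bond, C7 is a methyl carbon and C9 bears the former H8, and an oxime, in which C8-N4 rises to a double bond.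

The two barriers are taken from the separated molecules; one level serves throughout, B3LYP-D3(BJ)/def2-SVP in the gas phase, for geometries and harmonic frequencies too; in this class two molecules meet at the saddle point.

A barrier with zero-point energy is the electronic barrier plus the change in the energy that vibrations retain at absolute zero.

-3.2 kcal/mol: that is the correction of this step, whose barrier is 35.3 kcal/mol in electronic energy and 32.1 kcal/mol with zero-point energy.

Over 51 counted steps of the class: a median correction of -3.2 kcal/mol, -3.7 kcal/mol to -2.8 kcal/mol for four in five; this step's correction lies inside that range.

A margin of 0.5 kcal/mol around the electronic barrier less 3.2 kcal/mol took in at least four in five of these steps: keep it for a further step.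

35.3 kcal/mol less 3.2 kcal/mol leaves 32.1 kcal/mol; computed: 32.1 kcal/mol; the gap, 0.0 kcal/mol, lies inside the margin. This step's electronic barrier is better taken from ωB97M-V/def2-TZVP, which on the same geometries gives 46.0 kcal/mol.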